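`C[CH:5]=[N+:9]=[N-:3].C[C:6]#[C:1]c1ccco1`

When the group on C1 changes from 2-furyl to difluoromethyl, what at the transition state changes along with the barrier? Before any answer, the reactions have to be on the table. The 2-furyl member is drawn as `C[CH:5]=[N+:9]=[N-:3].C[C:6]#[C:1]c1ccco1>>C[C@@H:5]1[N:9]=[N:3][C:1](c2ccco2)=[C:6]1C`, and the difluoromethyl member as `C[CH:5]=[N+:9]=[N-:3].C[C:6]#[C:1]C(F)F>>C[C@H:5]1[N:9]=[N:3][C:1](C(F)F)=[C:6]1C`. Both start from the same partner, `C[CH:5]=[N+:9]=[N-:3]`. Two bonds form, C5-C6 and N3-C1, and a ring of five atoms closes. The reactions differ in one group, the one on C1. That carbon gains a bond itself, to N3, and its neighbour C6 gains the other new bond, to C5.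

Three things have to be known, then. Does the barrier respond at all? Does the swap reach the bond on C1 alone, or also the bond one atom away? And does the end of the path respond?

What counts as a barrier has to be fixed before any number is trusted: unless something else is named, an energy here is an electronic energy at ωB97M-V/def2-TZVP on geometries from B3LYP-D3(BJ)/def2-SVP in the gas phase and a barrier is counted from the complex of the two partners. Now the two barriers: in the calculation, going from the difluoromethyl member to the 2-furyl member raises the barrier in electronic energy above the complex of the two partners at ωB97M-V/def2-TZVP//B3LYP-D3(BJ)/def2-SVP in the gas phase by 2.5 kcal/mol, from 17.0 kcal/mol to 19.5 kcal/mol. A sceptic also wants the energies from the method that produced the geometries. That method comes to a barrier for the 2-furyl member of 18.0 kcal/mol in electronic energy above the complex of the two partners at B3LYP-D3(BJ)/def2-SVP in the gas phase. Beside it stands a barrier for the difluoromethyl member of 15.5 kcal/mol in electronic energy above the complex of the two partners at B3LYP-D3(BJ)/def2-SVP in the gas phase.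

Next come the structures at the saddle point, and a yardstick for how far bonds have changed: bond orders are Wiberg bond orders in the IAO basis, at B3LYP-D3(BJ)/def2-SVP. How far along the path do the two saddle points lie? The transition state is early in both members. The bond that ends on the altered carbon is the one to inspect next. N3-C1 at the transition state of the difluoromethyl member, 2.33 Å, is shorter than that bond at the transition state of the 2-furyl member, 2.40 Å. Both forming distances belong in view, member by member. The 2-furyl member shows 2.25 Å for C5-C6 and 2.40 Å for N3-C1 at the transition state of the 2-furyl member, and the difluoromethyl member shows 2.28 Å for C5-C6 and 2.33 Å for N3-C1 at the transition state of the difluoromethyl member. What of C5-C6 on the neighbouring carbon, and of the progress of each bond in bond order? The two members are about the same in the C5-C6 distance, the share of its change in bond order that C5-C6 has made and the share of its change in bond order that N3-C1 has made, all at the transition state.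

There remains the end of the path. The reaction energy in electronic energy between the minima at the two ends of the path at ωB97M-V/def2-TZVP//B3LYP-D3(BJ)/def2-SVP in the gas phase for the 2-furyl member, -53.9 kcal/mol, is higher than that for the difluoromethyl member, -56.8 kcal/mol.

Which distance at the transition state goes along with the barrier in this pair?

In this pair the lower barrier in electronic energy above the complex of the two partners at ωB97M-V/def2-TZVP//B3LYP-D3(BJ)/def2-SVP in the gas phase goes with the shorter N3-C1 distance at the transition state.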